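Two bonds have to be made in `CC(=O)[C:1]#[N+:6][O-:4].COC[C:2](C(F)F)=[O:8]>>COC[C@:2]1(C(F)F)[O:4][N:6]=[C:1](C(C)=O)[O:8]1`: C1-O8 and O4-C2. Every pair of atoms joined on the left stays joined on the right. In the drawing, O8-C2 drops to a single bond, and C2 becomes the ring carbon that carries the difluoromethyl and methoxymethyl groups. C1-N6 goes from a triple to a double bond, with the acetyl group on C1 throughout. The new ring holds five atoms: C2, O4, N6, C1 and O8.

As drawn, from left to right, this step is a 1,3-dipolar cycloaddition of a nitrile oxide to a carbonyl group.

Anyone planning this step wants one figure for how hard it is. How high is the climb from the two separate molecules? And which figure is the one to quote, given that a single saddle point can carry several?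

What follows is electronic energy at ωB97M-V/def2-TZVP on geometries from B3LYP-D3(BJ)/def2-SVP in the gas phase wherever nothing else is named, with each barrier counted from the separated molecules. The saddle point of this step comes out with a barrier of 9.0 kcal/mol in electronic energy above the separated molecules at ωB97M-V/def2-TZVP//B3LYP-D3(BJ)/def2-SVP in the gas phase.

Zero-point energy is the vibrational energy that a molecule still holds in its lowest vibrational state. With that term included, the saddle point stands at a barrier of 9.9 kcal/mol in electronic energy with zero-point energy above the separated molecules at ωB97M-V/def2-TZVP//B3LYP-D3(BJ)/def2-SVP in the gas phase. Enthalpy comes next, with a barrier of 9.2 kcal/mol in enthalpy above the separated molecules at ωB97M-V/def2-TZVP//B3LYP-D3(BJ)/def2-SVP in the gas phase. The step to free energy brings a barrier of 23.8 kcal/mol in free energy (harmonic, 1 atm) above the separated molecules at ωB97M-V/def2-TZVP//B3LYP-D3(BJ)/def2-SVP in the gas phase. Handling the low modes another way gives a barrier of 24.2 kcal/mol in free energy (low modes after Grimme, 1 atm) above the separated molecules at ωB97M-V/def2-TZVP//B3LYP-D3(BJ)/def2-SVP in the gas phase. The standard state is the remaining thing to change. On the harmonic treatment the figure is a barrier of 21.9 kcal/mol in free energy (harmonic, 1 M) above the separated molecules at ωB97M-V/def2-TZVP//B3LYP-D3(BJ)/def2-SVP in the gas phase. The other treatment of the low modes leaves a barrier of 22.3 kcal/mol in free energy (low modes after Grimme, 1 M) above the separated molecules at ωB97M-V/def2-TZVP//B3LYP-D3(BJ)/def2-SVP in the gas phase. Read on the energies of the geometry's own level, going from electronic energy to free energy (harmonic, 1 M) at B3LYP-D3(BJ)/def2-SVP in the gas phase raises the barrier, counted from the separated molecules, by 12.9 kcal/mol.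

That covers the kinds of energy. What about the method? Now the structures stay fixed, and the electronic energy alone is worked out again on them. With the same geometries throughout, the barrier in electronic energy above the separated molecules in the gas phase, always with the saddle point and the minima on both sides as optimised at B3LYP-D3(BJ)/def2-SVP, comes to 6.0 kcal/mol at B3LYP-D3(BJ)/def2-SVP, 10.8 kcal/mol at M06-2X/6-311+G(d,p), 13.7 kcal/mol at ωB97X-D/def2-TZVP and 9.0 kcal/mol at ωB97M-V/def2-TZVP. One at a time, going from B3LYP-D3(BJ)/def2-SVP to M06-2X/6-311+G(d,p)//B3LYP-D3(BJ)/def2-SVP, in electronic energy in the gas phase, raises the barrier, counted from the separated molecules, by 4.8 kcal/mol. In the same way, going from B3LYP-D3(BJ)/def2-SVP to ωB97X-D/def2-TZVP//B3LYP-D3(BJ)/def2-SVP, in electronic energy in the gas phase, raises the barrier, counted from the separated molecules, by 7.7 kcal/mol.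

That leaves where the step leads, the ring in `COC[C@]1(C(F)F)ON=C(C(C)=O)O1`. The path ends in a -30.0 kcal/mol reaction energy in electronic energy between the minima at the two ends of the path at ωB97M-V/def2-TZVP//B3LYP-D3(BJ)/def2-SVP in the gas phase. The same path shows a -21.1 kcal/mol reaction energy in electronic energy between the minima at the two ends of the path at B3LYP-D3(BJ)/def2-SVP in the gas phase.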